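Let us put the step on the board: `FC(F)[S@@:4]([S:9][CH3:3])=[O:1]>>[CH2:3]=[S:9].FC(F)[S:4][OH:1]`. Two bonds break and one forms: H3-C3 breaks, S9-S4 breaks, H3-O1 forms. Alongside them, C3-S9 rises to a double bond and S4-O1 drops to a single bond. We read along the chain of atoms: O1 is bonded to S4, S4 to S9, S9 to C3, and C3 to H3. H3 is the atom that travels, from C3 to O1. S4 also carries the difluoromethyl group, and that group stays on S4. On the right we are left with `C=S` beside `OSC(F)F`. As drawn, from left to right, this step is a syn elimination of a thiosulfinate over five centres, giving a thiocarbonyl compound and a sulfenic acid.

At the saddle point, O1, S4, S9, C3 and H3 form a ring of five atoms. That saddle point and the minima on both sides were optimised at B3LYP-D3(BJ)/def2-SVP, and every other level here is a single point on those geometries. What does the step cost? And how far does that number differ from level to level? For everything that comes, energies are given in electronic energy at B3LYP-D3(BJ)/def2-SVP in the gas phase and a barrier is counted from the reactant at its lowest located minimum, unless something else is named.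

We take the shifts one level at a time and keep the barriers themselves for afterwards. Let us begin with M06-2X/6-31G(d). In the calculation, with B3LYP-D3(BJ)/def2-SVP as the reference, M06-2X/6-31G(d)//B3LYP-D3(BJ)/def2-SVP gives a barrier, counted from the reactant at its lowest located minimum, that is 5.1 kcal/mol higher, in electronic energy in the gas phase. Now we turn to PBE0-D3(BJ)/def2-SVP. Here the computed result is this: with B3LYP-D3(BJ)/def2-SVP as the reference, PBE0-D3(BJ)/def2-SVP//B3LYP-D3(BJ)/def2-SVP moves the barrier, counted from the reactant at its lowest located minimum, by no more than 0.7 kcal/mol, in electronic energy in the gas phase: the two values count as about the same.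

Now for the barriers themselves, level by level. Written out, the barrier in electronic energy above the reactant at its lowest located minimum in the gas phase, always with the saddle point and the minima on both sides as optimised at B3LYP-D3(BJ)/def2-SVP, comes to 17.5 kcal/mol at B3LYP-D3(BJ)/def2-SVP, 22.6 kcal/mol at M06-2X/6-31G(d) and 18.2 kcal/mol at PBE0-D3(BJ)/def2-SVP.

That leaves the right-hand side of the board. Where do the two products stand against the reactant once they are apart? The calculation has a reaction energy of 17.4 kcal/mol between the separate, relaxed molecules of the two sides, in electronic energy at B3LYP-D3(BJ)/def2-SVP in the gas phase. The next single point brings a reaction energy of 15.8 kcal/mol between the separate, relaxed molecules of the two sides, in electronic energy at M06-2X/6-31G(d)//B3LYP-D3(BJ)/def2-SVP in the gas phase. For the remaining one we note a reaction energy of 20.5 kcal/mol between the separate, relaxed molecules of the two sides, in electronic energy at PBE0-D3(BJ)/def2-SVP//B3LYP-D3(BJ)/def2-SVP in the gas phase.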